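Which bonds have to be made and broken, atom label by atom label, in `COC(=O)c1ccc(/[C:4]([CH:8]=[CH2:1])=[CH:9]/[CH:2]=[C:7]=O)cc1>>COC(=O)c1ccc([C:4]2=[CH:8][CH2:1][C:7](=O)[CH:2]=[CH:9]2)cc1`? The step drawn here, read from left to right, is a six-electron ring closure of a dienylketene to a cyclohexa-2,4-dienone.

Start with the left-hand structure. It holds an open chain of six carbons, in the order C1, C8, C4, C9, C2, C7, and an oxygen sits on C7 through a double bond. What does each carbon carry? C1 is a terminal methylene carbon, double-bonded to C8. C8 bears one hydrogen and is joined to C4 by a single bond. C4 bears no hydrogen: its substituent is a benzene ring with a methyl ester group in the para position, and its double bond runs to C9. C9 bears one hydrogen and is joined to C2 by a single bond. C2 bears one hydrogen and is double-bonded to C7. C7 is the ketene carbon, with double bonds on both sides, to C2 and to the oxygen.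

What has to be made? One bond forms, C7-C1, and it joins the two ends of the chain. What has to be broken? As drawn, no bond breaks outright. C8-C1 drops to a single bond, C9-C4 drops to a single bond, and C7-C2 drops to a single bond. In the same step, C4-C8 rises to a double bond and C2-C9 rises to a double bond. Does a hydrogen change its atom? Compare the two sides: C1 has two hydrogens, and C8, C9 and C2 have one each, on the left and on the right. The benzene ring and the ester group are drawn alike on both sides.

What is new on the right is a six-membered carbon ring, closed by C7-C1, with C7 now a ketone carbon and C1 a ring methylene.

In this class one molecule passes through the saddle point; level, geometries and harmonic frequencies: B3LYP-D3(BJ)/def2-SVP; an ideal gas, 298.15 K, 1 atm; barriers count from the minimum at the reactant end of the path. Added here are the changes in zero-point energy and thermal enthalpy and the entropy term, which is minus the temperature times the change in entropy. 6.8 kcal/mol in electronic energy, 7.9 kcal/mol in free energy: a correction of +1.1 kcal/mol. By itself the entropy term is +2.0 kcal/mol: on one molecule's way to the saddle point, translation and nearly all rotation stay as they were. 53 reactions of the class are counted: their median correction is +1.0 kcal/mol, and four of five run from +0.6 kcal/mol to +1.2 kcal/mol; here it lies inside that range. Adding 1.0 kcal/mol to the electronic barrier of each of these reactions gave the one in free energy to within 0.4 kcal/mol in at least four cases in five: the margin to keep. This reaction's own sum, 7.8 kcal/mol, misses the computed 7.9 kcal/mol by 0.1 kcal/mol: inside the margin.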